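Look at the drawing of `O=[CH:2][C:3](O)(O)[NH2:9]`: two hydroxyl groups and an amino group sit on one carbon, C3, and the neighbour of that carbon, C2, is an aldehyde carbon. The step as drawn is `O=[CH:2][C:3](O)(O)[NH2:9]>>O[C:3](O)=[NH:9].O=[CH2:2]`. By its class are meant the steps of two public data sets, computed anew, that share its pattern of bonds formed, broken and changed in order between the same elements.

Start with what each reacting atom carries in the reactant. C3 has four single bonds, to the two hydroxyl oxygens, to N9 and to C2, and it bears no hydrogen. N9 is the nitrogen of the amino group and bears two hydrogens, H9 and one other. C2 has a double bond to its oxygen, one hydrogen of its own, and the bond to C3. The molecule has one carbon-carbon bond, C3-C2, and that is the bond that breaks, which splits the molecule into two products. No atom carries a formal charge as drawn on either side of the arrow, and none of the three molecules has a ring.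

H9 is the atom that changes partner: the N9-H9 bond breaks and the C2-H9 bond forms. In the same step C3-N9 rises to a double bond. The two hydroxyl groups on C3, the second hydrogen on N9 and the oxygen on C2 stay on the atoms that bear them in the drawing. What is new in the products is a second hydrogen on C2, in the formaldehyde `[CH2:2]=O`, and the double bond on C3, in `[NH:9]=[C:3](O)O`, where N9 bears one hydrogen. At the saddle point the reacting atoms C2, C3, N9 and H9 form a ring of four atoms.

Barriers from the minimum at the reactant end of the path, in electronic energy, in the gas phase, on geometries optimised at B3LYP-D3(BJ)/def2-SVP. 84.3 kcal/mol at B3LYP/def2-SVP, 84.3 kcal/mol at B3LYP-D3(BJ)/def2-SVP: this step's barrier moves by 0.0 kcal/mol between the two. That move has a median of 0.0 kcal/mol in its class (175 steps computed alike) and runs from -0.5 kcal/mol to +0.6 kcal/mol in eight of ten: this step lies inside that span. The class's median move, 0.0 kcal/mol, is small: what counts on a next step of this class computed alike is the allowance: the barrier at B3LYP/def2-SVP with the median added came within 0.6 kcal/mol of the barrier at B3LYP-D3(BJ)/def2-SVP in eight of ten or more of these steps. For this step the sum is 84.3 kcal/mol and the barrier at B3LYP-D3(BJ)/def2-SVP 84.3 kcal/mol: 0.0 kcal/mol apart, within the allowance; with nothing added the two barriers lie 0.0 kcal/mol apart; this step is one of the 175 steps counted.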